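`O=[S:8]1(=O)[CH2:5][CH:7]=[CH:3][C@H:1]1c1ccc(Br)cc1>>O=[S:8]=O.Brc1ccc(/[CH:1]=[CH:3]/[CH:7]=[CH2:5])cc1`

`O=[S:8]1(=O)[CH2:5][CH:7]=[CH:3][C@@H:1]1c1ccoc1>>O=[S:8]=O.c1cc(/[CH:1]=[CH:3]/[CH:7]=[CH2:5])co1`

The two reactions drawn here belong to one class: read from left to right, each is a cheletropic loss of sulfur dioxide from a 3-sulfolene to a diene.

Both reactions start from the same five-membered ring, made up of S8, C5, C7, C3 and C1. In this ring S8 carries two oxygen atoms, C5 is a methylene carbon, C7 and C3 share the double bond, and C1 is a stereocentre bearing one hydrogen. In the 4-bromophenyl member and the 3-furyl member alike, C5-S8 and C1-S8 break in the same step, and no bond forms between atoms that were unbonded in the reactant. C7-C3 drops to a single bond, while C5-C7 and C3-C1 each rise to a double bond. The one group that differs sits on C1, an atom that loses its bond to S8. In the 4-bromophenyl member this group is a benzene ring with bromine para to C1. In the 3-furyl member it is a furan ring joined to C1 through the ring carbon one atom removed from the ring oxygen. Each member gives sulfur dioxide, which holds S8 and its two oxygens, and a diene with the chain C1, C3, C7, C5. In that diene C5 is a terminal methylene, and the group on C1 and C7 are drawn trans across the C1-C3 double bond.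

One set of geometries, from B3LYP-D3(BJ)/def2-SVP, serves both levels; two barriers that lie 1.0 kcal/mol or less apart count as too close to call; the barriers are told in electronic energy, in the gas phase; a barrier means, for both members, the height above the reactant at its lowest located minimum.

The 4-bromophenyl member's barrier stands at 15.7 kcal/mol and the 3-furyl member's at 14.9 kcal/mol at B3LYP-D3(BJ)/def2-SVP: 0.8 kcal/mol apart, and so too close to call.

For the 4-bromophenyl member the barrier at B3LYP-D3(BJ)/def2-TZVP is 19.6 kcal/mol, for the 3-furyl member it is 18.4 kcal/mol; the 3-furyl member's is the lower by 1.2 kcal/mol.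

From B3LYP-D3(BJ)/def2-SVP to B3LYP-D3(BJ)/def2-TZVP the 4-bromophenyl member's barrier moves by +3.9 kcal/mol and the 3-furyl member's by +3.5 kcal/mol; the gap between the two, counted as the 3-furyl member's barrier less the 4-bromophenyl member's, changes from -0.8 kcal/mol to -1.2 kcal/mol, by 0.4 kcal/mol.

For the 397 pairs counted in this class, which 293 reactions make up, 5.1 kcal/mol is the median size of a barrier's move and 0.5 kcal/mol that of a gap's; eight of ten gaps move by 1.2 kcal/mol or less; the order that is called at B3LYP-D3(BJ)/def2-SVP, in 225 pairs, stands at B3LYP-D3(BJ)/def2-TZVP in 183, is turned round in none and is too close to call in 42; this pair is one of those counted.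

If a further pair of this class is in question, the gap at B3LYP-D3(BJ)/def2-SVP stands for the gap at B3LYP-D3(BJ)/def2-TZVP, give or take 1.2 kcal/mol in eight cases of ten; against a gap's 0.5 kcal/mol, a barrier's own median move is 5.1 kcal/mol: twice as much or more; how true either level is lies outside these numbers.

This pair's own move of the gap, 0.4 kcal/mol, lies within the 1.2 kcal/mol of eight in ten; and an order that cannot be called at B3LYP-D3(BJ)/def2-SVP is called at B3LYP-D3(BJ)/def2-TZVP: the lower barrier is the 3-furyl member's.

How often such an estimate holds was counted on some computed cases of the class; for further cases it may hold less often.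

The barriers are better taken from ωB97M-V/def2-TZVP, which on the same geometries gives 29.4 kcal/mol for the 4-bromophenyl member and 28.6 kcal/mol for the 3-furyl member.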